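In the reaction `CO[CH:8]=[C:4]=O.C1[CH:2]=[CH:6]1>>CO[C@H:8]1[C:4](=O)[C@@H:2]2C[C@H:6]12`, which bonds change between the labelled atoms, what does each reacting atom carry, and what barrier does the calculation give for this step?

As drawn, from left to right, this step is a [2+2] cycloaddition of a ketene with an alkene to a cyclobutanone.

Two bonds have to be made: C8-C6 forms and C4-C2 forms. Two bonds are double as drawn and end single: C8-C4 drops to a single bond and C2-C6 drops to a single bond. Every atom of both reactants ends up in the one product. The ketene has a cumulated core, with C8 doubly bonded to C4 and C4 doubly bonded to oxygen. C8 is the substituted end of that unit: it bears one hydrogen and a methoxy group, attached through the methoxy oxygen. C4 bears neither hydrogen nor substituent; its only neighbours are C8 and the oxygen. The alkene is cyclopropene, a three-membered ring of C2, C6 and one methylene carbon. C2 and C6 are the two carbons of the double bond, and each bears one hydrogen and a bond to that methylene carbon. As drawn, C2 and C6 carry the same groups, and the labels pair C8 with C6 and C4 with C2. The product holds a new four-membered ring of C8, C4, C2 and C6, fused along C2-C6 to the three-membered ring of the alkene. C4 is now a ring carbonyl carbon, C8 a ring carbon with its methoxy group and hydrogen, and C2 and C6 are fusion carbons with one hydrogen each. C8, C2 and C6 are drawn as stereocentres.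

Geometries from B3LYP-D3(BJ)/def2-SVP; on them electronic energies in the gas phase, barriers from the separated molecules. Between B3LYP-D3(BJ)/def2-SVP and B3LYP-D3(BJ)/def2-TZVP this step's barrier moves by +2.0 kcal/mol: from 4.4 kcal/mol to 6.4 kcal/mol. That move has a median of +2.9 kcal/mol in its class (87 steps computed alike) and runs from +2.0 kcal/mol to +4.0 kcal/mol in eight of ten: this step lies at the lower edge of that span. In eight of ten or more of these steps the class's median, added to the barrier at B3LYP-D3(BJ)/def2-SVP, gave the barrier at B3LYP-D3(BJ)/def2-TZVP to within 1.1 kcal/mol: on a next step of the class computed alike allow for that much. For this step too the sum came within the allowance: 7.3 kcal/mol, 0.9 kcal/mol from its barrier at B3LYP-D3(BJ)/def2-TZVP; without the median added the miss is 2.0 kcal/mol; this step is one of the 87 steps counted.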